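How high is the barrier when this iridium hydride meets this ketone? Here is the step, with the aryl cyclopropyl ketone and the iridium hydride drawn side by side.

`Cc1cccc2sc(Nc3ccc([C:3](C4CC4)=[O:2])cc3)nc12.[IrH+:5]<-1<-2<-3<-4<-5(<-[c-]6([c]5(C)[c]4(C)[c]2([c]36C)C)C)[O:1]CC[NH:4]1C>>Cc1cccc2sc(Nc3ccc([C@H:3](C4CC4)[OH:2])cc3)nc12.[Ir+:5]<-1<-2<-3<-45(<-[c-]6([c]1([c]2(C)[c]3([c]64C)C)C)C)[O:1]CC[N:4]5C`

OrbMol v2 (a neural network potential) yielded geometries and energies. Start with the ketone: C3 carries O2, a cyclopropyl ring and a benzene ring, and the para position of that benzene ring holds an amino nitrogen leading on to a benzothiazole with a methyl group on its benzene part. The change drawn is a transfer of two hydrogens, one from iridium and one from nitrogen, to a carbonyl group. As the drawing has it, C3-H5 and O2-H4 form, and Ir5-H5 and N4-H4 break. An arrow in the drawing marks a ligand atom that lends electrons to the metal, and neighbouring carbons with arrows are held side-on as one unit. The ligands on Ir5 at the start include pentamethylcyclopentadienyl and an amino alkoxide. Ir5 holds O1, N4 and H5, and a chain of carbons joins O1 to N4, closing a ring through the metal. N4 also carries a methyl group and H4. In the product drawing, C3 is an alcohol carbon with its configuration set. The whole is neutral, as the charges drawn on the metal and on its ring cancel. The two molecules make up one complex at the start and at the end.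

The drawing leaves some questions open. How far has each hydrogen travelled at the transition state? How does the ketone lie against the metal? And what does the step cost?

Take the shape first. At the start Ir5-H5 is 1.61 Å, at the saddle point 1.99 Å, and at the start N4-H4 is 1.02 Å, at the saddle point 1.14 Å. At the start O2-C3 is 1.22 Å, at the transition state 1.33 Å, at the end 1.41 Å. Ir5-N4 passes from 2.16 Å at the start to 2.10 Å in the transition state and to 1.97 Å at the end. At the start Ir5-O1 is 2.07 Å, at the transition state 2.00 Å, at the end 1.96 Å. The hydride still bridges metal and carbon at the saddle point, nearer to carbon, while the proton is on the move. At the saddle point the angle Ir5-H5-C3 comes to 152°, and the angle N4-H4-O2 measures 171° at the transition state. At the saddle point C3-H5 is 1.21 Å, at the end 1.10 Å, and O2-H4 is 0.98 Å at the end. The saddle-point length of O2-H4 is left out, as the method fixes it less well. The aromatic ring on C3 faces the ring ligand of Ir5, and the opposite arrangement was not computed.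

Now the energies. OrbMol v2 was fitted to ωB97M-V/def2-TZVPD, and a small network trained at that level on similar steps corrected the electronic energies. The electronic energies include no zero-point energy, and a hydrogen moves in this step. Barriers count from the starting form, as gas-phase electronic energy. The step carries a barrier of 21.7 kcal/mol. A single arrangement and conformer of the partners was followed, and a lower one is not ruled out. The second minimum sits 4.7 kcal/mol above the first. That leaves 17.0 kcal/mol for the reverse step. The earlier and later steps of the cycle were left out.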